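`c1ccc([C@H:4]2[N:6]=[CH:1][CH2:5]2)nc1`

C5-C4 has to break: that is the one bond that goes outright, and no new pair of atoms gets joined in this step. The other three changes happen on bonds that stay. C5-C1 rises to a double bond, N6-C4 rises to a double bond, and C1-N6 drops to a single bond. Written out, the reaction is `c1ccc([C@H:4]2[N:6]=[CH:1][CH2:5]2)nc1>>c1ccc(/[CH:4]=[N:6]/[CH:1]=[CH2:5])nc1`.

The step drawn here, read from left to right, is a four-electron ring opening of a 1-azetine.

Reading the left side: a four-membered ring holding one nitrogen, with a pyridine ring attached through the carbon next to the pyridine nitrogen. C4 is the ring carbon that carries the pyridine ring and one hydrogen, and it is a stereocentre. N6 sits between C4 and C1, with its double bond drawn to C1. C5 is the ring's methylene, bonded to both C1 and C4. Reading the right side: an open chain running C4, N6, C1, C5, with double bonds drawn at both ends of it and the pyridine ring still on C4. C5 is now a terminal methylene, and C4 has lost its stereocentre. The double bond between C4 and N6 is drawn trans. The pyridine ring itself has no bond on the list of changes.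

Questions for the path, left open for now: how far does C5-C4 stretch, where does the transition state lie, how high is it, and how much energy separates the two ends?

The conventions come next: the level is B3LYP-D3(BJ)/def2-SVP in the gas phase and the energies are given in electronic energy, unless something else is named; a barrier is counted from the minimum at the reactant end of the path. Also, by bond order is meant the Wiberg bond order in the IAO basis, by charge the IAO charge.

Look at C5-C4, the bond that breaks. 5% into the stretch of the path in which the bonds change, the electronic energy at B3LYP-D3(BJ)/def2-SVP in the gas phase stands at 11.9 kcal/mol above the minimum at the reactant end of the path; C5-C4 is 1.76 Å long (bond order 0.91).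

Where on the path does the transition state lie? The transition state comes at 41% of the stretch of the path in which the bonds change. Judged by how far the bond changes have come, the transition state is central.

How high does it stand? The calculation gives a barrier of 27.4 kcal/mol in electronic energy above the minimum at the reactant end of the path at B3LYP-D3(BJ)/def2-SVP in the gas phase. Next to that comes a barrier of 31.5 kcal/mol in electronic energy above the minimum at the reactant end of the path at ωB97M-V/def2-TZVP//B3LYP-D3(BJ)/def2-SVP in the gas phase.

How many stages do the bond changes take? Along the path the bonds change in one stage.

Where along the path is C5-C4 midway through its change? C5-C4 reaches half of its change at 44% of the stretch of the path in which the bonds change.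

Then C5-C4 once more, with its bond order in view. 73% into the stretch of the path in which the bonds change, the electronic energy at B3LYP-D3(BJ)/def2-SVP in the gas phase stands at 15.6 kcal/mol above the minimum at the reactant end of the path; C5-C4 is 2.35 Å long (bond order 0.20). The point at 73% of that stretch is not the path's end: its energy stands 27.6 kcal/mol above the minimum at the product end of the path. The step comes out with a -12.0 kcal/mol reaction energy in electronic energy between the minima at the two ends of the path at B3LYP-D3(BJ)/def2-SVP in the gas phase.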